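Look first at what sits around the reacting atoms in the reaction as drawn: `COC(OC)[C:7]1=[C:5](C(F)(F)F)[C@@H:1]2CC[C@H:9]1[C:3]2=[O:2]>>COC(OC)[C:7]1=[CH:9]CC[CH:1]=[C:5]1C(F)(F)F.[C-:3]#[O+:2]`. The step drawn here, read from left to right, is a cheletropic loss of carbon monoxide from a cyclic ketone to a diene. The reactant is a bicyclic ketone. Its six-membered carbon ring runs through C1, C5, C7, C9 and two methylene carbons, and the carbonyl carbon C3 spans that ring as a one-atom bridge between C1 and C9. C1 and C9 are the two bridgehead carbons; each carries one hydrogen and is drawn as a stereocentre. C5 and C7 share the double bond of the ring. C5, the neighbour of C1, bears the trifluoromethyl group. C7, the neighbour of C9, bears the dimethoxymethyl group, whose carbon holds two methoxy oxygens and one hydrogen. Two bonds break: C1-C3 and C9-C3. C3 leaves with O2 as carbon monoxide, drawn with a triple bond between the two atoms, a formal minus charge on C3 and a formal plus charge on O2. In the six-membered ring, C1-C5 rises to a double bond, C7-C9 rises to a double bond, and C5-C7 drops to a single bond. C1 and C9 are the two ends of the diene, each a ring carbon with one hydrogen and no stereocentre, and the two substituted carbons C5 and C7 are its inner atoms. Every barrier here is an electronic energy at B3LYP-D3(BJ)/def2-SVP; every structure stays as optimised in the gas phase; a solvent model changes the energy alone; a barrier is counted from the reactant at its lowest located minimum. In the gas phase this step's barrier is 34.5 kcal/mol; in a conductor-like polarizable continuum model of toluene it is 35.3 kcal/mol; that makes a shift of +0.8 kcal/mol. With 453 steps of this class counted, the shifts centre on a median of +1.1 kcal/mol, with eight of ten inside +0.6 kcal/mol to +1.4 kcal/mol; this step belongs to those counted and lies within that span. When a further step of the class is taken up, the barrier in the conductor-like model of toluene is estimated as the one in the gas phase plus 1.1 kcal/mol, the margin being 0.5 kcal/mol, the farthest that the span runs from its median; what the margin covers is the shift's spread among the counted steps, not a model's error. For the step at hand, 34.5 kcal/mol plus 1.1 kcal/mol gives 35.6 kcal/mol, and the calculation in the conductor-like model of toluene has 35.3 kcal/mol, a distance of 0.3 kcal/mol, inside the margin; the barrier in the gas phase, left as it is, lies 0.8 kcal/mol from the value computed in the conductor-like model of toluene.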